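`c1cc([CH:5]2[CH:1]=[CH:8][CH2:7][CH:3]=[CH:11]2)ccn1>>c1cc(-[c:5]2[cH:1][cH:8][cH:7][cH:3][cH:11]2)ccn1.[H][H]`

`Clc1ccccc1[CH:5]1[CH:1]=[CH:8][CH2:7][CH:3]=[CH:11]1>>Clc1ccccc1-[c:5]1[cH:1][cH:8][cH:7][cH:3][cH:11]1.[H][H]`

Taken from left to right as drawn, each of the two reactions is a loss of dihydrogen from a cyclohexa-1,4-diene to an arene.

Single change between the two structures: the group on C5 is 4-pyridyl in the 4-pyridyl member and 2-chlorophenyl in the 2-chlorophenyl member. Left-hand side of each reaction: one molecule, a six-membered carbon ring with double bonds at C1-C8 and C3-C11. C5 carries the group and H5; C7 carries H7. Right-hand side: two molecules, the arene with the group still on C5, and dihydrogen. For both members, the one new bond is H5-H7, and H5-C5 and C7-H7 are gone. Inside the ring, C5-C1, C5-C11, C8-C7 and C7-C3 gain double-bond character, while C1-C8 and C3-C11 lose double-bond character. Now the group's position. On both sides it sits directly on C5, an atom whose bonds change: on the left C5 also bears H5, on the right it bears no hydrogen. C7 lies across the ring from C5, so the group is further off from that atom. The 4-pyridyl group is attached through the ring carbon opposite its nitrogen; the 2-chlorophenyl group through the ring carbon next to the one bearing chlorine.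

Two reaction energies within 1.0 kcal/mol of each other are too close to call; otherwise the more negative one is named as the lower; the same structures, those optimised at B3LYP-D3(BJ)/def2-SVP, are used at both levels; for both members the reaction energy is taken between the separate, relaxed molecules of the two sides, right-hand side less left-hand side; gas phase and electronic energy are common to the four reaction energies.

At M06-2X/def2-TZVP the reaction energy of the 4-pyridyl member is -3.6 kcal/mol and that of the 2-chlorophenyl member -1.9 kcal/mol: a difference of 1.7 kcal/mol, and the 4-pyridyl member lies lower.

For the reaction energy at ωB97M-V/def2-TZVP the calculation returns -1.7 kcal/mol for the 4-pyridyl member and -0.2 kcal/mol for the 2-chlorophenyl member; the two differ by 1.5 kcal/mol, with the 4-pyridyl member the lower.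

Subtracting the 4-pyridyl member's reaction energy from the 2-chlorophenyl member's gives the energy of a formal exchange: the 2-chlorophenyl member's reaction forwards, the 4-pyridyl member's backwards.

The shifts from M06-2X/def2-TZVP to ωB97M-V/def2-TZVP are +1.9 kcal/mol (the 4-pyridyl member) and +1.7 kcal/mol (the 2-chlorophenyl member): the difference goes from +1.7 kcal/mol to +1.5 kcal/mol, a change of 0.2 kcal/mol.

For this class the count runs over 107 pairs, which draw on 71 reactions: the median sizes are 1.5 kcal/mol for the shift of a reaction energy and 0.1 kcal/mol for the change of a difference; in eight pairs out of ten the change stays at 0.2 kcal/mol or less; ranking is possible at M06-2X/def2-TZVP for 45 pairs: at ωB97M-V/def2-TZVP the ranking comes out the same in 43, opposite in none, too close to call in 2; the pairs counted for the class include this pair.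

For a pair of the class that was not counted, the difference at ωB97M-V/def2-TZVP can be put equal to the one at M06-2X/def2-TZVP, a rule that is off by 0.2 kcal/mol or less eight times out of ten; the lower member stays the lower in 43 of 45 pairs that can be ranked; for a single reaction energy the median shift is 1.5 kcal/mol: at least twice a difference's 0.1 kcal/mol; whether either level is right in itself, these counts do not say.

This pair's own difference changes by 0.2 kcal/mol between the two settings, within the rule's 0.2 kcal/mol; the ranking is the same both times: the 4-pyridyl member lies lower at M06-2X/def2-TZVP and at ωB97M-V/def2-TZVP.

How often such an estimate holds was counted on some computed cases of the class; for further cases it may hold less often.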